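What does the drawing itself commit to, before any energy is quoted? `FC(F)(F)[N+:5]([BH3-:9])=[CH2:8]>>FC(F)(F)[N:5]([BH2:9])[CH3:8]`. N5 stands at the centre, and it carries the trifluoromethyl group. B9 sits on N5 with three hydrogens, one of them H9. C8 is a methylene end, joined to N5 by a double bond. The formal charges are plus on N5 and minus on B9. Among the drawn changes, H9-C8 forms, B9-H9 breaks, and C8-N5 drops to a single bond.

As drawn, from left to right, this step is a hydride shift from boron to carbon in the Lewis adduct of a borane and an imine. The step starts from the Lewis adduct of the borane and the imine, and the B-N bond stays; this calculation treats that adduct alone, in the gas phase.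

What should such a step cost? From the structures one would expect the trifluoromethyl group to make C8 hungrier for hydride, and that should ease the step. The forecaster judged the cyclic arrangement of the migrating hydrogen with boron, nitrogen and carbon to be the main cost. And what should the step release? The forecaster reasoned that a stronger carbon-hydrogen bond would replace a boron-hydrogen bond. It thought the collapse of the charge separation would add to that gain. The step should run clearly downhill, though the trifluoromethyl group should trim the boron-nitrogen stabilisation somewhat. The forecaster concluded with a figure for the barrier and a figure for the reaction energy.

A sceptic must next ask which energy is meant, and measured from where. What follows is electronic energy at ωB97M-V/def2-TZVP on geometries from B3LYP-D3(BJ)/def2-SVP in the gas phase wherever nothing else is named, with each barrier counted from the reactant at its lowest located minimum. The calculation gives a barrier in electronic energy above the reactant at its lowest located minimum at ωB97M-V/def2-TZVP//B3LYP-D3(BJ)/def2-SVP in the gas phase that comes to 20.6 kcal/mol. The blind forecast of 22.0 kcal/mol for the barrier in electronic energy above the reactant at its lowest located minimum at ωB97M-V/def2-TZVP//B3LYP-D3(BJ)/def2-SVP in the gas phase lies 1.4 kcal/mol over the calculated value and counts as a hit.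

Bare electronic energy ignores the motion of the nuclei, so what happens once that motion enters? With zero-point energy the step has a barrier in electronic energy with zero-point energy above the reactant at its lowest located minimum at ωB97M-V/def2-TZVP//B3LYP-D3(BJ)/def2-SVP in the gas phase that comes to 19.3 kcal/mol. Thermal terms bring a barrier in enthalpy above the reactant at its lowest located minimum at ωB97M-V/def2-TZVP//B3LYP-D3(BJ)/def2-SVP in the gas phase that comes to 19.2 kcal/mol.

The free energy of activation is the difference in free energy between the transition state and the reactant, the quantity that enters a rate. The harmonic treatment yields a barrier in free energy (harmonic, 1 atm) above the reactant at its lowest located minimum at ωB97M-V/def2-TZVP//B3LYP-D3(BJ)/def2-SVP in the gas phase that comes to 19.6 kcal/mol. How much hangs on the soft vibrations? Their separate handling yields a barrier in free energy (low modes after Grimme, 1 atm) above the reactant at its lowest located minimum at ωB97M-V/def2-TZVP//B3LYP-D3(BJ)/def2-SVP in the gas phase that comes to 19.4 kcal/mol. And what does the choice of standard state do to each figure? The harmonic route shows a barrier in free energy (harmonic, 1 M) above the reactant at its lowest located minimum at ωB97M-V/def2-TZVP//B3LYP-D3(BJ)/def2-SVP in the gas phase that comes to 19.6 kcal/mol. The low-mode route shows a barrier in free energy (low modes after Grimme, 1 M) above the reactant at its lowest located minimum at ωB97M-V/def2-TZVP//B3LYP-D3(BJ)/def2-SVP in the gas phase that comes to 19.4 kcal/mol.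

One question remains about the zero of the count. The minimum at the reactant end of the path is a starting point of its own, and from there the step shows a barrier in electronic energy above the minimum at the reactant end of the path at ωB97M-V/def2-TZVP//B3LYP-D3(BJ)/def2-SVP in the gas phase that comes to 20.6 kcal/mol.

Where does the step lead? The path ends with a reaction energy of -41.7 kcal/mol in electronic energy between the minima at the two ends of the path at ωB97M-V/def2-TZVP//B3LYP-D3(BJ)/def2-SVP in the gas phase. The geometry calculation has a reaction energy of -41.1 kcal/mol in electronic energy between the minima at the two ends of the path at B3LYP-D3(BJ)/def2-SVP in the gas phase. The two sides show a reaction energy of -41.7 kcal/mol in electronic energy between the separate, relaxed molecules of the two sides at ωB97M-V/def2-TZVP//B3LYP-D3(BJ)/def2-SVP in the gas phase. The blind forecast of -35.0 kcal/mol for the reaction energy in electronic energy between the separate, relaxed molecules of the two sides at ωB97M-V/def2-TZVP//B3LYP-D3(BJ)/def2-SVP in the gas phase lies 6.7 kcal/mol over the calculated value.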